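I start with what is drawn: `C[C@H:7](c1cccc(F)c1)/[CH:6]=[CH:3]\[CH:9]=[CH2:5]`. C7 is the stereocentre. It carries a methyl group, a fluorophenyl group and H7. That ring carries its fluorine meta to C7. Next to C7 sits C6, and C6 is double-bonded to C3. C3 is joined to C9, and C9 is double-bonded to the methylene end, C5. C7 and C9 stand cis across the C6-C3 double bond.

Now the bonds. H7-C7 breaks and H7-C5 forms. C7-C6 rises to a double bond, and C3-C9 rises to a double bond. C6-C3 drops to a single bond, and C9-C5 drops to a single bond. I write the change out once: `C[C@H:7](c1cccc(F)c1)/[CH:6]=[CH:3]\[CH:9]=[CH2:5]>>C/[C:7](c1cccc(F)c1)=[CH:6]\[CH:3]=[CH:9]/[CH3:5]`.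

Where is the fork? Both paths share that list of bonds. They part at the new double bond on C7. The EZ-alkenes path ends in `[CH3:5]/[CH:9]=[CH:3]\[CH:6]=[C:7](/C)c1cccc(F)c1`, with the methyl group cis to C3 and the fluorophenyl group trans to it. The ZZ-alkenes path ends in `[CH3:5]/[CH:9]=[CH:3]\[CH:6]=[C:7](\C)c1cccc(F)c1`, with the fluorophenyl group cis to C3 and the methyl group trans to it.

The forecaster reasoned that one group on C7 would point back along the forming ring. It reasoned that this inside slot would suit the smaller group. On the EZ-alkenes path the methyl group would take that slot, and the aryl ring would sit outside and should stay in conjugation with the developing diene. On the ZZ-alkenes path the aryl ring would have to go inside, and its ortho hydrogens should run into the hydrogens on C5 and C3. That ring would then twist out of conjugation, and the barrier should go up. The forecaster expected that the EZ-alkenes path would have the lower barrier.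

Energies are given in electronic energy at ωB97M-V/def2-TZVP//B3LYP-D3(BJ)/def2-SVP in the gas phase, unless something else is named, and a barrier is counted from the reactant at its lowest located minimum. The blind forecast that the EZ-alkenes path would have the lower barrier does not hold: the barrier in electronic energy above the reactant at its lowest located minimum at ωB97M-V/def2-TZVP//B3LYP-D3(BJ)/def2-SVP in the gas phase on the EZ-alkenes path, 36.9 kcal/mol, and that on the ZZ-alkenes path, 37.6 kcal/mol, are about the same.

Next I go inside the two saddle points. By bond order is meant the Wiberg bond order in the IAO basis, at B3LYP-D3(BJ)/def2-SVP. I begin with the migrating hydrogen on the EZ-alkenes path. H7-C5 at the EZ-alkenes transition state, 1.43 Å, and H7-C7, 1.42 Å, are about the same. For the same structure the calculation says that H7-C7 and H7-C5 are about equally far along at the EZ-alkenes transition state. Now the ZZ-alkenes path, with the same hydrogen. H7-C5 at the ZZ-alkenes transition state, 1.44 Å, and H7-C7, 1.45 Å, are about the same. I read its progress the same way: H7-C7 and H7-C5 are about equally far along at the ZZ-alkenes transition state. Where do these saddle points sit along the path? The transition state is central in both paths. I lay the two structures side by side, and the two paths are about the same in the H7-C5 distance, the H7-C7 distance, the share of its change in bond order that H7-C5 has made and the share of its change in bond order that H7-C7 has made, all at the transition state.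

Back to the barriers. I put the two next to each other. The barrier in electronic energy above the reactant at its lowest located minimum at ωB97M-V/def2-TZVP//B3LYP-D3(BJ)/def2-SVP in the gas phase of the ZZ-alkenes path and that of the EZ-alkenes path lie 0.7 kcal/mol apart, which counts as about the same. The EZ-alkenes path and the ZZ-alkenes path lie too close to name a winner.

The two ends of the paths come next. The reaction energy in electronic energy between the separate, relaxed molecules of the two sides at ωB97M-V/def2-TZVP//B3LYP-D3(BJ)/def2-SVP in the gas phase on the EZ-alkenes path, -5.0 kcal/mol, and that on the ZZ-alkenes path, -5.0 kcal/mol, are about the same.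

One check remains, on the barriers. The barrier in electronic energy above the reactant at its lowest located minimum at B3LYP-D3(BJ)/def2-SVP in the gas phase on the EZ-alkenes path, 32.5 kcal/mol, and that on the ZZ-alkenes path, 33.3 kcal/mol, are about the same.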